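`C[C:3](Cl)=[C:2]=O.CCC(C)=[C:5]=[O:6]`

Start with what sits on the atoms that react. In the chlorinated ketene, C3 carries a methyl group and a chlorine, and it is double-bonded to C2, which holds the carbonyl oxygen. In the other ketene, C5 is the central carbon: it has O6 on one side and, on the other, a double bond to a carbon bearing a methyl and an ethyl group. Neither C2 nor C5 carries a hydrogen. The reaction as drawn is `C[C:3](Cl)=[C:2]=O.CCC(C)=[C:5]=[O:6]>>CC/C(C)=[C:5]1\[C@:3](C)(Cl)[C:2](=O)[O:6]1`. As drawn, from left to right, this step is a [2+2] cycloaddition of two ketenes to a 4-alkylidene beta-lactone (the diketene type).

Read off the drawing, two new bonds form: C3-C5 and C2-O6. C3-C2 drops to a single bond, and C5-O6 drops to a single bond. The product as drawn holds a four-membered ring with a carbonyl group in it, and the carbon with the methyl and ethyl groups stays double-bonded to the ring from outside. C3 ends up as a ring carbon bearing both its methyl group and its chlorine.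

What should a chemist make of that before any calculation? The forecaster reasoned that C3 would be the nucleophilic end of its ketene. It reasoned that C5 would be the electrophilic centre of the other ketene and that the alkyl groups would push electron density toward O6. That oxygen should then be a good nucleophile for the second closure. The forecaster argued, mistakenly, that the chlorine on C3 should stabilize the partial positive or radical-like character developing at C2 once C3 had committed; on a saturated C3, chlorine withdraws electron density and destabilizes positive charge at C2. So, on the forecaster's reasoning, C3-C5 should develop first, and C2-O6 should close afterward. The forecaster pictured a single transition state with C3-C5 ahead of C2-O6; it expected the ring to close in a second stretch of the same path. That would make a path in two stages through one saddle. The forecaster judged that the transition state should sit midway between the complex and the lactone, since one partly formed bond would dominate and the ring would still be open. It reasoned that a chlorine on one ketene and two alkyl groups on the other should make the pairing polar and should bring the barrier below that of the parent ketenes.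

Now the calculation. What follows is electronic energy at B3LYP-D3(BJ)/def2-SVP in the gas phase wherever nothing else is named, with each barrier counted from the complex of the two partners. By bond order is meant the Wiberg bond order in the IAO basis, by charge the IAO charge. Two distances tell the story along the path, C3-C5 and C2-O6, and each comes with its bond order. At 3% of the stretch of the path in which the bonds change the electronic energy at B3LYP-D3(BJ)/def2-SVP in the gas phase is 15.5 kcal/mol above the complex of the two partners, with C3-C5 at 2.43 Å (bond order 0.09), C2-O6 at 2.49 Å (0.03).

Where is the top of the climb? The transition state comes at 30% of the stretch of the path in which the bonds change. What do the two new bonds look like at that spot? At 30% of the stretch of the path in which the bonds change the electronic energy at B3LYP-D3(BJ)/def2-SVP in the gas phase is 24.5 kcal/mol above the complex of the two partners, with C3-C5 at 1.99 Å (bond order 0.41), C2-O6 at 2.21 Å (0.17). For the step this means a barrier of 24.5 kcal/mol in electronic energy above the complex of the two partners at B3LYP-D3(BJ)/def2-SVP in the gas phase. Right beside it stands a barrier of 25.6 kcal/mol in electronic energy above the complex of the two partners at ωB97M-V/def2-TZVP//B3LYP-D3(BJ)/def2-SVP in the gas phase. On the height of the climb, the blind forecast of 22.0 kcal/mol for the barrier in electronic energy above the complex of the two partners at B3LYP-D3(BJ)/def2-SVP in the gas phase was 2.5 kcal/mol too low. The blind forecast that the transition state would be central does not hold: judged by how far the bond changes have come, the transition state is early.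

Do the two new bonds change together, or one after the other? At the transition state, C2-O6 is less advanced than C3-C5. C3-C5 is half changed at 35% of the stretch of the path in which the bonds change, and C2-O6 is half changed at 57% of that stretch. The blind forecast that C3-C5 would change before C2-O6 along the path holds: along the path C3-C5 changes before C2-O6. As for the shape of the path, the forecast that the path would run in two stages does not hold: along the path the bonds change in one stage.

Go on to the other end of the stretch and read C3-C5 and C2-O6 again. At 99% of the stretch of the path in which the bonds change the electronic energy at B3LYP-D3(BJ)/def2-SVP in the gas phase is 17.4 kcal/mol below the complex of the two partners, with C3-C5 at 1.53 Å (bond order 0.95), C2-O6 at 1.40 Å (0.95). At 99% of that stretch the path is not yet at its end: the energy there lies 14.7 kcal/mol above the minimum at the product end of the path. The calculation gives a reaction energy in electronic energy between the minima at the two ends of the path at B3LYP-D3(BJ)/def2-SVP in the gas phase that comes to -32.1 kcal/mol.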